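The trifluoromethyl member: `[CH2:1]=[S+:9][O-:2].FC(F)(F)[C:3]#[CH:5]>>FC(F)(F)[C:3]1=[CH:5][CH2:1][S:9][O:2]1`. The 4-acetylphenyl member: `[CH2:1]=[S+:9][O-:2].CC(=O)c1ccc([C:3]#[CH:5])cc1>>CC(=O)c1ccc([C:3]2=[CH:5][CH2:1][S:9][O:2]2)cc1`. Read from left to right, both reactions drawn here are of one class: each is a 1,3-dipolar cycloaddition of a sulfine (a thiocarbonyl oxide) to an alkyne.

One change separates the two structures: the group on C3 of the alkyne is trifluoromethyl in the trifluoromethyl member and 4-acetylphenyl in the 4-acetylphenyl member. The sulfine is the same in both, and it is the parent one: C1 is a methylene carbon double-bonded to S9, which carries a formal plus charge, and O2, single-bonded to S9, carries a formal minus charge. The alkyne is terminal: C5 bears a hydrogen, C3 bears the varied group.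

In each member two bonds form, C1-C5 and O2-C3. C1-S9 drops to a single bond. C5-C3 is drawn triple in the alkyne and double in the product. No bond breaks in the drawing.

The varied group is attached directly to C3, an atom that takes on a new bond, the one to O2. In the trifluoromethyl member C3 is bonded to a carbon bearing three fluorines. In the 4-acetylphenyl member C3 is bonded to a carbon of a benzene ring, and the acetyl group stands para to that carbon, further off.

Each product is a neutral five-membered ring running O2, S9, C1, C5, C3 and back to O2, with the double bond between C3 and C5 and the varied group on C3.

For either member a barrier is the height above the separated molecules; the numbers compared are barriers at B3LYP-D3(BJ)/def2-SVP in the gas phase; one set of geometries, from B3LYP-D3(BJ)/def2-SVP, serves both kinds of energy, and the harmonic frequencies come from there too; at 1.0 kcal/mol or less a gap counts as too close to call; the free energies are for 298.15 K, each molecule taken as an ideal gas at 1 atm; the free energy, unlike the electronic energy, counts that two separate molecules give up free motion to reach one saddle point.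

In electronic energy the barrier is 10.3 kcal/mol for the trifluoromethyl member and 9.5 kcal/mol for the 4-acetylphenyl member; with 0.8 kcal/mol between the two, the barriers are too close to call.

For the trifluoromethyl member the barrier in free energy is 23.0 kcal/mol, for the 4-acetylphenyl member it is 21.7 kcal/mol; between the two lies a gap of 1.3 kcal/mol, the 4-acetylphenyl member being the lower.

From electronic energy to free energy the trifluoromethyl member's barrier moves by +12.7 kcal/mol and the 4-acetylphenyl member's by +12.2 kcal/mol; taken as the 4-acetylphenyl member's barrier less the trifluoromethyl member's, the gap is -0.8 kcal/mol in electronic energy and -1.3 kcal/mol in free energy, a move of 0.5 kcal/mol.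

Among 562 counted pairs that 457 reactions of the class form, by size, the median move is 13.5 kcal/mol for a barrier and 0.4 kcal/mol for a gap, and eight gaps of ten move by 0.7 kcal/mol or less; among the 276 pairs with a called gap in electronic energy the order is the same in free energy for 221, the other way round for none and too close to call for 55; this pair is among those counted.

With a further pair of the class in view, the gap in free energy is usually found within 0.7 kcal/mol of the gap in electronic energy; a barrier by itself moves by 13.5 kcal/mol in the median, at least twice as far as a gap (0.4 kcal/mol); how true the harmonic treatment is lies outside these numbers.

The gap of this pair moves by 0.5 kcal/mol, which lies within the 0.7 kcal/mol that covers eight cases of ten; the order of the two is too close to call in electronic energy and called in free energy, with the 4-acetylphenyl member the lower.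

How often such an estimate holds was counted on some computed cases of the class; for further cases it may hold less often.

The def2-SVP basis is too small for the bonds of oxidised sulfur. On the same geometries the more reliable ωB97M-V/def2-TZVP gives electronic barriers of 19.9 kcal/mol for the trifluoromethyl member and 20.5 kcal/mol for the 4-acetylphenyl member. In free energy, by the same corrections as above, they become 32.6 kcal/mol for the trifluoromethyl member and 32.7 kcal/mol for the 4-acetylphenyl member, so there the two barriers are too close to rank.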